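`CC(=O)/[CH:1]=[C:6](/[C:5]#N)[NH2:8]`

Two bonds carry this step: C1-C5 forms and C6-C5 breaks. Written out with its labels, the reaction is `CC(=O)/[CH:1]=[C:6](/[C:5]#N)[NH2:8]>>CC(=O)[CH:1]([C:5]#N)[C-:6]=[NH2+:8]`.

In the starting material `CC(=O)/[CH:1]=[C:6](/[C:5]#N)[NH2:8]` the cyano carbon C5 sits on C6, the alkene carbon that also holds the amino nitrogen N8. The neighbouring alkene carbon C1 bears a hydrogen and the acetyl group. In `CC(=O)[CH:1]([C:5]#N)[C-:6]=[NH2+:8]` the cyano group has moved over to C1, which now has four single bonds. C6 is left with two neighbours, C1 and N8, and is drawn with a negative charge. N8 is drawn with a positive charge. As drawn, C6-C1 drops to a single bond and C6-N8 rises to a double bond. The acetyl group and the carbon-nitrogen triple bond of the cyano group look the same on both sides of the arrow.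

At the saddle point the reacting atoms C1, C5 and C6 form a ring of three atoms. The structures of the saddle point and of the minima on both sides were optimised at B3LYP-D3(BJ)/def2-SVP in the gas phase. The other levels were then applied to those structures as single points.

Two questions are open for a chemist who wants to quote a barrier for this cyano shift. How high is the climb? And how much does the number move when the level is changed?

A convention comes before any energy: unless something else is named, an energy here is an electronic energy at B3LYP-D3(BJ)/def2-SVP in the gas phase, and a barrier is counted from the minimum at the reactant end of the path.

The shifts come ahead of the barriers. Switching off the dispersion correction is one change to look at: at B3LYP-D3(BJ)/def2-SVP, in electronic energy, the D3(BJ) dispersion term moves the barrier, counted from the minimum at the reactant end of the path, by 0.3 kcal/mol, which counts as about the same. The other change is the move to the remaining level, and here the calculation finds that in electronic energy in the gas phase, the change from B3LYP-D3(BJ)/def2-SVP to M06-2X/def2-TZVP//B3LYP-D3(BJ)/def2-SVP moves the barrier, counted from the minimum at the reactant end of the path, by 0.2 kcal/mol, which counts as about the same.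

Now the barriers themselves. With the optimisation level named at the head of the list, on the geometries optimised at B3LYP-D3(BJ)/def2-SVP, the saddle point's and those of the minima on both sides, the barrier in electronic energy above the minimum at the reactant end of the path in the gas phase comes to 75.6 kcal/mol at B3LYP-D3(BJ)/def2-SVP, 75.9 kcal/mol at B3LYP/def2-SVP and 75.4 kcal/mol at M06-2X/def2-TZVP.

What does the product end of the path cost? At the level of the optimisation, the cyano shift comes with a reaction energy of 49.5 kcal/mol in electronic energy between the minima at the two ends of the path at B3LYP-D3(BJ)/def2-SVP in the gas phase. Leaving the dispersion term out gives a reaction energy of 50.1 kcal/mol in electronic energy between the minima at the two ends of the path at B3LYP/def2-SVP//B3LYP-D3(BJ)/def2-SVP in the gas phase. The remaining single points yield a reaction energy of 45.1 kcal/mol in electronic energy between the minima at the two ends of the path at M06-2X/def2-TZVP//B3LYP-D3(BJ)/def2-SVP in the gas phase.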